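`C=[C:6]([O:1][C:3](N)=O)[O:5]N`

Start at the reacting atoms and read outward. C6 is an alkene carbon: a methylene end is double-bonded to it, and it also carries two oxygen atoms, O1 and O5. O5 has an amino group directly on it. O1 leads on to C3, a carbonyl carbon that also bears an amino group, which makes this end of the molecule a carbamate. C3 and C6 are therefore joined through O1, with O5 bonded to C6 alone. The step as drawn is `C=[C:6]([O:1][C:3](N)=O)[O:5]N>>N[O:5][C:3](N)=O.C=[C:6]=[O:1]`. By its class are meant the steps of two public data sets, computed anew, that share its pattern of bonds formed, broken and changed in order between the same elements.

One molecule goes in and two come out. The oxygen O5, with its amino group, leaves C6 and ends up on the carbonyl carbon. C6-O5 breaks, and C3-O5 forms as the new bond. In the same step C3-O1 breaks, and that cut separates the two halves of the old molecule. C6-O1 rises to a double bond. At the saddle point the reacting atoms C3, O1, C6 and O5 form a ring of four atoms.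

The groups around these atoms stay as drawn: the methylene end on C6, the carbonyl oxygen and amino group on C3, and the amino group on O5 all keep their bonds. What is new in the products is this: C3 now bears O5 in place of O1, giving the carbamate `NOC(N)=O`, and C6 now has double bonds on both sides, to the methylene carbon and to O1, giving ketene, `C=C=O`.

Gas phase, electronic energies, barriers from the minimum at the reactant end of the path; the geometries come from B3LYP-D3(BJ)/def2-SVP. The barrier of this step: 47.7 kcal/mol at M06-2X/def2-TZVP; 44.7 kcal/mol at ωB97M-V/def2-TZVP; the move, -3.0 kcal/mol. For that change the class's median is -3.6 kcal/mol over 112 steps computed alike; eight of ten lie between -5.0 kcal/mol and -2.8 kcal/mol; this step lies inside that span. For a next step of this class computed alike: add the class's median to the barrier at M06-2X/def2-TZVP and allow for 1.4 kcal/mol: in eight of ten or more of these steps the sum lay that near the barrier at ωB97M-V/def2-TZVP. On this step itself 47.7 kcal/mol with the median added gives 44.1 kcal/mol, 0.6 kcal/mol from the 44.7 kcal/mol at ωB97M-V/def2-TZVP: within that allowance; with nothing added the two barriers lie 3.0 kcal/mol apart; this step is one of the 112 steps counted.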